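In `C/[C:8](=[N:6]\O)[C@@H:2](C)[CH:7]=O>>C/[C:8]([N:6](O)[CH:7]=O)=[CH:2]/C` the bond to be made is C7-N6 and the bond to be broken is C2-C7. Steps of two public data sets, computed anew, with the same pattern of forming, breaking and order-changing bonds between the same elements make up its class. The reactant holds an oxime and an aldehyde in one open chain, and both groups are attached to the same carbon, C2. As drawn, C2 is a stereocentre: it bears one hydrogen, a methyl group, the aldehyde carbon C7 and the oxime carbon C8. C8 carries a second methyl group and is doubly bonded to N6. N6 bears a hydroxyl group through its oxygen. C7 carries one hydrogen and a doubly bonded oxygen. Two atoms, C2 and C8, stand between C7 and N6 in the reactant, and these four atoms make up the chain in which all the bonding changes take place. The formyl group, C7 with its hydrogen and oxygen, is the unit that changes its point of attachment: it leaves C2 and ends on N6. C2-C8 rises to a double bond. C8-N6 drops to a single bond. The methyl groups on C2 and C8 and the hydroxyl group on N6 keep their places, and no hydrogen changes its atom. Reactant and product are neutral isomers, with no formal charge drawn on either side. At the saddle point the reacting atoms C2, C7, N6 and C8 form a ring of four atoms. The product is a formamide with a new carbon-carbon double bond: N6 now bears C7, C8 and the hydroxyl group, while C2 bears one hydrogen and a methyl group and is no longer a stereocentre. The geometries come from B3LYP-D3(BJ)/def2-SVP; the barriers, electronic energies in the gas phase, count from the minimum at the reactant end of the path. 48.4 kcal/mol at M06-2X/def2-TZVP, 49.4 kcal/mol at ωB97M-V/def2-TZVP: this step's barrier moves by +1.0 kcal/mol between the two. Over 282 steps of the class, computed alike, that change has a median of -0.1 kcal/mol; its middle eight tenths run from -0.8 kcal/mol to +1.0 kcal/mol: this step lies at the upper edge of that span. Between M06-2X/def2-TZVP and ωB97M-V/def2-TZVP the class's median move is small, -0.1 kcal/mol: on a next step of this class computed alike it is the allowance that counts: 1.1 kcal/mol around the barrier at M06-2X/def2-TZVP with the median added, as in eight of ten or more of these steps. On this step itself 48.4 kcal/mol with the median added gives 48.3 kcal/mol, 1.1 kcal/mol from the 49.4 kcal/mol at ωB97M-V/def2-TZVP: within that allowance; taken as it is, the barrier at M06-2X/def2-TZVP misses that at ωB97M-V/def2-TZVP by 1.0 kcal/mol; this step is one of the 282 steps counted.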